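In `CCCc1cccc[c:5]1-[c:7]1[n:6][o:3][c:1](=O)[o:8]1>>CCCc1cccc[c:5]1[N:6]=[C:7]=[O:8].O=[C:1]=[O:3]`, C5-N6 forms, and C5-C7, N6-O3 and C1-O8 break.

The step drawn here, read from left to right, is a loss of carbon dioxide from a dioxazolone to an isocyanate (the Lossen type).

What carries these bonds in the reactant? A benzene ring bears a propyl group on one carbon, and the neighbouring ring carbon, C5, is joined to C7 of a five-membered dioxazolone ring. The other neighbour of C5 in the benzene ring bears a hydrogen.

How is that five-membered ring built? Going round from C7, its atoms are N6, O3, C1 and O8, and O8 is joined back to C7. C7 is doubly bonded to N6 as drawn and singly bonded to O8. N6 bears nothing beyond C7 and O3. O3 links N6 to C1. C1 lies between O3 and O8 and carries a carbonyl oxygen outside the ring. No atom of this ring bears a hydrogen.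

What comes out of it? The products are `CCCc1ccccc1N=C=O` and `O=C=O`.

What is new in the isocyanate? C5 now bears N6 in place of C7, with the propyl group still on the neighbouring ring carbon. C7-O8 rises to a double bond, and C7 now bears N6 and O8 and nothing else, with N6 doubly bonded to C7 as in the reactant.

What is new in the carbon dioxide? O3-C1 rises to a double bond, and C1 now bears O3 and the carbonyl oxygen it carried in the ring.

Geometries from B3LYP-D3(BJ)/def2-SVP; on them electronic energies in the gas phase, barriers from the reactant at its lowest located minimum. Between B3LYP-D3(BJ)/def2-SVP and ωB97M-V/def2-TZVP this step's barrier moves by +3.7 kcal/mol: from 39.0 kcal/mol to 42.7 kcal/mol. Of its class 132 steps are computed alike: for them that move has a median of +3.4 kcal/mol, and eight of ten lie between +2.7 kcal/mol and +4.7 kcal/mol: this step lies inside that span. In eight of ten or more of these steps the class's median, added to the barrier at B3LYP-D3(BJ)/def2-SVP, gave the barrier at ωB97M-V/def2-TZVP to within 1.3 kcal/mol: on a next step of the class computed alike allow for that much. Held against this step: the sum, 42.4 kcal/mol, lies 0.3 kcal/mol from the barrier at ωB97M-V/def2-TZVP, 42.7 kcal/mol: inside the allowance.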